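`N[C:4](O)([C:2](=O)O)[CH2:3][OH:7]`

Notes for later: the ring to keep in view is the one formed by the four reacting atoms at the saddle point, C2, C4, C3 and O7. Drawn with its labels, the step is `N[C:4](O)([C:2](=O)O)[CH2:3][OH:7]>>N[C:4](O)=[CH2:3].O=[C:2](O)[OH:7]`. A carbon-oxygen bond forms, a carbon-carbon bond breaks, a carbon-oxygen bond breaks and a carbon-carbon single bond becomes a double bond: this pattern the step shares with the other members of its class, steps that start from one molecule, all from two public data sets, all recomputed at one level. The class takes in which changing bonds share an atom and leaves out all else in a structure; in size the members go up to 10 non-hydrogen atoms. The reactant is one open-chain molecule, a three-carbon acid. C4 is its centre: a saturated carbon with four different neighbours, namely an amino group, a hydroxyl group, the carboxylic acid carbon C2 and the methylene carbon C3. C2 carries a carbonyl oxygen and a hydroxyl oxygen besides its bond to C4. C3 carries two hydrogens and O7, the oxygen of a second hydroxyl group, which has its own hydrogen. In the reactant, O7 and C2 are linked only through C3 and C4. Now the changes, bond by bond. C2-O7 forms and C3-O7 breaks, which passes O7 with its hydrogen from C3 to C2. C4-C2 breaks, which parts the acid carbon from the chain. C4-C3 rises to a double bond. Two molecules result: carbonic acid, in which C2 now bears three oxygens, one of them O7, and an enol in which C4 bears its amino group and its hydroxyl group on the new double bond to a terminal C3.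
In this class one molecule passes through the saddle point; level, geometries and harmonic frequencies: B3LYP-D3(BJ)/def2-SVP, gas phase; both barriers count from the minimum at the reactant end of the path. Zero-point energy is what a molecule's vibrations keep at absolute zero; a barrier takes in its change from starting point to saddle point. This step's barrier is 69.3 kcal/mol in electronic energy and 66.2 kcal/mol with zero-point energy: a correction of -3.1 kcal/mol. Over 325 counted steps of the class: a median correction of -3.1 kcal/mol, -4.3 kcal/mol to -2.0 kcal/mol for four in five; this step's correction lies inside that range. A margin of 1.2 kcal/mol around the electronic barrier less 3.1 kcal/mol took in at least four in five of these steps: keep it for a further step. On this step the rule predicts 66.2 kcal/mol, the calculation finds 66.2 kcal/mol, 0.0 kcal/mol away, inside the margin.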